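Notes to self on the allyl vinyl ether `[CH2:7]=[CH:6][CH2:1][O:9][C:8](=[CH2:2])C1OCCO1` going to the ketone `C=CCCC(=O)C1OCCO1`.

What sits where, read off the drawing. C8 is the inner carbon of the vinyl ether: it carries the ether oxygen O9, the terminal methylene C2 and a five-membered dioxolane ring attached through its acetal carbon. O9 is bonded to the allyl methylene C1, C1 to C6, and C6 to the terminal methylene C7. C2 and C7 carry only hydrogens. With labels the whole step is `C1COC([C:8]([O:9][CH2:1][CH:6]=[CH2:7])=[CH2:2])O1>>C1COC([C:8](=[O:9])[CH2:2][CH2:7][CH:6]=[CH2:1])O1`.

The bookkeeping of bonds is short. C2-C7 forms. O9-C1 breaks. C8-O9 rises to a double bond and C1-C6 rises to a double bond. C2-C8 drops to a single bond and C6-C7 drops to a single bond. The reacting atoms form a ring of six atoms at the transition state, and its shape is a boat.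

Now what one would expect from the structures alone. The forecaster reasoned that the dioxolane group does not conjugate with the reacting core and should perturb it only slightly. With nothing but hydrogens on the terminal carbons, the forecaster expected the two bonds to change together along the path. It reasoned that there would be one saddle point with no intermediate, so the path should run in one stage. For the height, the forecaster assumed a penalty for the boat over the chair and expected the barrier to sit correspondingly above a chair value. The forecaster thought that a strong carbonyl replacing an enol ether should make the step exothermic, so the transition state was expected to be early.

On to the path itself. Two conventions to fix: what follows is electronic energy at B3LYP-D3(BJ)/def2-SVP in the gas phase wherever nothing else is named, with each barrier counted from the minimum at the reactant end of the path, and bond orders are Wiberg bond orders in the IAO basis.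

The thing to watch on the way up is the pair of distances across the ring of reacting atoms, one on the oxygen side and one on the carbon side. On the reactant side of the top, at 24% of the stretch of the path in which the bonds change the electronic energy at B3LYP-D3(BJ)/def2-SVP in the gas phase is 23.8 kcal/mol above the minimum at the reactant end of the path, with C2-C7 at 2.58 Å (bond order 0.12), O9-C1 at 1.74 Å (0.66).

How high is the top? The climb ends at a barrier in electronic energy above the minimum at the reactant end of the path at B3LYP-D3(BJ)/def2-SVP in the gas phase that comes to 28.3 kcal/mol. On the same geometry the second method has a barrier in electronic energy above the minimum at the reactant end of the path at ωB97M-V/def2-TZVP//B3LYP-D3(BJ)/def2-SVP in the gas phase that comes to 34.9 kcal/mol. Regarding the height, the blind forecast of 33.0 kcal/mol for the barrier in electronic energy above the minimum at the reactant end of the path at B3LYP-D3(BJ)/def2-SVP in the gas phase came out 4.7 kcal/mol too high.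

Where on the path does the top sit? In the calculation, the transition state lies at 42% of the stretch of the path in which the bonds change. The blind forecast that the transition state would be early does not hold: judged by how far the bond changes have come, the transition state is central.

Next, look at the same two distances on the product side, and at the energy there. Past the top, at 74% of the stretch of the path in which the bonds change the electronic energy at B3LYP-D3(BJ)/def2-SVP in the gas phase is 15.7 kcal/mol above the minimum at the reactant end of the path, with C2-C7 at 1.99 Å (bond order 0.73), O9-C1 at 2.27 Å (0.10).

Do the two bonds go as a pair or one after the other? The halfway marks speak to this: O9-C1 is half changed at 37% of the stretch of the path in which the bonds change, while C2-C7 is half changed at 56% of that stretch. As for the sequence, the blind forecast that the two bonds would change together along the path does not hold: along the path C2-C7 lags behind O9-C1.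

What is left is the number of stages: the forecast that the path would run in one stage holds: the path has a single stage.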